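Which bonds change in this reaction, and how high is its barrier? In `FC(F)(F)c1cccc([C:7](=[CH2:11])/[CH:8]=[CH:10]\[CH:3]=[CH:9]/[CH3:4])c1>>FC(F)(F)c1cccc(/[C:7]([CH3:11])=[CH:8]/[CH:10]=[CH:3]\[CH:9]=[CH2:4])c1`, the open chain has two ends that matter: at one end C7 bears a phenyl ring, which carries a trifluoromethyl group meta to C7, and C7 is doubly bonded to the methylene carbon C11; at the other end C9 bears the methyl carbon C4, and H4 is one of the three hydrogens on C4. As drawn, from left to right, this step is a [1,7]-sigmatropic hydrogen shift.

The reactant is a triene with seven carbons in its chain, read from C11 through C7, C8, C10, C3 and C9 to C4. Its three double bonds are C7-C11, C8-C10 and C3-C9, and they alternate with the single bonds C7-C8, C10-C3 and C9-C4. C8, C10, C3 and C9 each bear one hydrogen. The two inner double bonds are both drawn cis: C7 and C3 stand on the same side of C8-C10, and C10 and C4 stand on the same side of C3-C9.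

One bond to hydrogen breaks and one forms: H4-C4 breaks, and the new bond is H4-C11. Along the chain, C7-C11, C10-C8 and C9-C3 each drop to a single bond, while C8-C7, C3-C10 and C4-C9 each rise to a double bond. No carbon-carbon bond forms or breaks outright, and the phenyl ring and the trifluoromethyl group are untouched by the list of changes.

The product, `[CH2:4]=[CH:9]/[CH:3]=[CH:10]\[CH:8]=[C:7](/[CH3:11])c1cccc(C(F)(F)F)c1`, has a new methyl group on C7, made of C11 and H4, and a new methylene end at C4, which now bears two hydrogens.

B3LYP-D3(BJ)/def2-SVP for energies, geometries and harmonic frequencies alike, an ideal gas at 298.15 K and 1 atm; in this class one molecule passes through the saddle point, and barriers count from the reactant at its lowest located minimum. Added here are the changes in zero-point energy and thermal enthalpy and the entropy term, which is minus the temperature times the change in entropy. This reaction's barrier: 20.0 kcal/mol in electronic energy, 19.4 kcal/mol in free energy; the correction is -0.6 kcal/mol. 333 reactions counted for the class: a median correction of -0.6 kcal/mol, four in five between -1.4 kcal/mol and 0.0 kcal/mol; here it lies inside that range. A margin of 0.8 kcal/mol around the electronic barrier less 0.6 kcal/mol took in at least four in five of these reactions: keep it for a further reaction. 20.0 kcal/mol less 0.6 kcal/mol leaves 19.4 kcal/mol; computed: 19.4 kcal/mol; the gap, 0.0 kcal/mol, lies inside the margin.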